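Groups at the reacting atoms, straight off the drawing: `COc1ccccc1[C@@H](C)[CH:5]=[O+:1][BH3-:4]>>COc1ccccc1[C@@H](C)[CH2:5][O:1][BH2:4]`. As drawn, from left to right, this step is a hydride shift from boron to carbon in the Lewis adduct of a borane and a carbonyl compound.

Left side, `[BH3-:4][O+:1]=[CH:5][C@H](C)c1ccccc1OC`. C5 is the carbonyl carbon. It holds one hydrogen and is bonded to a stereocentre that bears a hydrogen, a methyl group and a benzene ring. That ring has a methoxy group on the ring carbon next to the point of attachment. C5 is double-bonded to O1, which is drawn with a formal plus charge and is also bonded to B4. B4 is drawn with a formal minus charge and carries three hydrogens, H4 among them.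

Right side, `[BH2:4][O:1][CH2:5][C@H](C)c1ccccc1OC`. This is a neutral molecule with no formal charges anywhere. C5 is a methylene carbon now, with the former H4 as its second hydrogen. O1 sits between C5 and B4, and B4 is three-coordinate, with two hydrogens and O1 as its partners.

New on the product side is H4-C5. Gone is B4-H4: H4 passes from B4 to C5. C5-O1 drops to a single bond.

A reaction energy is the difference between the reactant and the product, each at its lowest located minimum; the energies are electronic, in the gas phase; both levels are run on one set of geometries, from B3LYP-D3(BJ)/def2-SVP. From M06-2X/def2-TZVP to ωB97M-V/def2-TZVP this step's reaction energy goes from -38.8 kcal/mol to -35.9 kcal/mol: the reaction energy shifts by +2.9 kcal/mol. Within the class, over 253 counted steps, the shift has its median at +2.2 kcal/mol; +1.8 kcal/mol to +2.6 kcal/mol holds eight of ten; this step is among those counted and lies over that span. For a further step of this class, add 2.2 kcal/mol to the value at M06-2X/def2-TZVP, and the result estimates its reaction energy at ωB97M-V/def2-TZVP, usually to within 0.4 kcal/mol, that span's farthest reach from its median; what the margin covers is the shift's spread among the counted steps, not the error of either level. Worked on this step, -38.8 kcal/mol plus 2.2 kcal/mol makes -36.6 kcal/mol; at ωB97M-V/def2-TZVP the calculation gives -35.9 kcal/mol; the difference, 0.7 kcal/mol, is outside the margin.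

How often such an estimate holds was counted on some computed cases of the class; for further cases it may hold less often.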